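`F[C:6]1(CC2CCCC2)[N:3]=[N:8]1>>F[C:6]CC1CCCC1.[N:3]#[N:8]`

`N#CC[C:6]1([F:5])[N:3]=[N:8]1>>N#CC[C:6][F:5].[N:3]#[N:8]`

One class holds both reactions shown: taken from left to right as drawn, either one is a loss of dinitrogen from a diazirine to a carbene.

In both reactions one molecule stands on the left-hand side: a diazirine, its three-membered ring built from one carbon and two nitrogens, with a fluorine and a methylene carbon attached to the ring carbon. Two molecules stand on the right-hand side of each: dinitrogen and a carbene. The labels are shared by the cyclopentyl member and the cyano member: C6 is the ring carbon, N3 and N8 are the two nitrogens. Two bonds break, C6-N3 and C6-N8, and the ring is gone. The right-hand side has a third bond between N3 and N8, which are joined by a double bond on the left-hand side and by a triple bond on the right-hand side. C6 stands in the carbene, bonded to the fluorine and the methylene carbon. The one group changed is the substituent on that methylene carbon: a cyclopentyl ring in the cyclopentyl member, a cyano group in the cyano member. On each side of both reactions this group sits further off from C6, with the methylene carbon between the two.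

At neither level is a structure relaxed again: reactants and products stand as optimised at B3LYP-D3(BJ)/def2-SVP; for both members the reaction energy is taken between the separate, relaxed molecules of the two sides, right-hand side less left-hand side; lower means more negative or less positive, and a lower member is named only where the two differ by more than 1.0 kcal/mol; the four reaction energies are electronic energies, computed for the gas phase. The cyclopentyl member's reaction energy at M06-2X/def2-TZVP amounts to 10.7 kcal/mol, the cyano member's to 8.9 kcal/mol: a difference of 1.8 kcal/mol, and the cyano member lies lower. Taken at ωB97M-V/def2-TZVP, the reaction energy is 7.9 kcal/mol in the cyclopentyl member's case and 5.9 kcal/mol in the cyano member's: a difference of 2.0 kcal/mol, and the cyano member lies lower. Run the cyano member's reaction forwards and the cyclopentyl member's backwards, on paper: the energy of that exchange is the cyano member's reaction energy less the cyclopentyl member's. The shifts from M06-2X/def2-TZVP to ωB97M-V/def2-TZVP are -2.8 kcal/mol (the cyclopentyl member) and -3.0 kcal/mol (the cyano member): the difference goes from -1.8 kcal/mol to -2.0 kcal/mol, a change of 0.2 kcal/mol. Within the class (102 counted pairs from 78 reactions), one reaction energy shifts by 2.8 kcal/mol and a pair's difference by 0.2 kcal/mol (median sizes); in eight pairs out of ten the difference changes by 0.5 kcal/mol at most; of 58 pairs with a lower member at M06-2X/def2-TZVP, that member is still the lower at ωB97M-V/def2-TZVP in 57, the other one in none, and the call is too close in 1; this pair was itself counted. Looking ahead to the next pair of this class, the difference at M06-2X/def2-TZVP serves as the estimate at ωB97M-V/def2-TZVP, to within 0.5 kcal/mol eight times out of ten; the ranking is kept in 57 of 58 ranked pairs; single reaction energies are shifted at least twice as much, 2.8 kcal/mol against 0.2 kcal/mol in the median; agreement between the two settings is counted; the accuracy of either level is a separate matter. This pair's own difference changes by 0.2 kcal/mol between the two settings, within the rule's 0.5 kcal/mol; the ranking is the same both times: the cyano member lies lower at M06-2X/def2-TZVP and at ωB97M-V/def2-TZVP.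

How often such an estimate holds was counted on some computed cases of the class; for further cases it may hold less often.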